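Which groups sit at the reacting atoms of this step, and which bonds change between them?

Take the structures as drawn, the reactant on the left and the product on the right: `CC(=O)c1ccc([C:2]#[N+:6][N-:9][C:8](C)=[O:1])cc1>>CC(=O)c1ccc(-[c:2]2[o:1][c:8](C)[n:9][n:6]2)cc1`. As drawn, from left to right, this step is a ring closure of an N-acyl nitrile imine to a 1,3,4-oxadiazole.

Read the left side from the benzene ring onward. C2 carries that ring, and the ring bears an acetyl group at the position para to C2. This outer acetyl group has no labelled atom, and none of its bonds changes. C2 is joined by a triple bond to N6, which carries the formal positive charge. N6 is bonded to N9, which carries the formal negative charge. N9 is bonded to C8, the carbonyl carbon of a second acetyl group: C8 bears a methyl group and a double bond to O1. The chain of labelled atoms runs from C2 through N6, N9 and C8 to O1, and its two ends are the carbon with the benzene ring and the carbonyl oxygen.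

The new bond is C2-O1, which joins those two ends. It is the one bond that forms, and no bond breaks as drawn. Three bonds change their order: C2-N6 drops from a triple to a double bond, N9-C8 rises to a double bond, and C8-O1 drops to a single bond.

The product carries no formal charges and holds a new five-membered ring of one oxygen, two nitrogens and two carbons. In that ring C2 now bears the benzene ring, and C8 keeps its methyl group.

Gas phase, electronic energies, barriers from the reactant at its lowest located minimum; the geometries come from B3LYP-D3(BJ)/def2-SVP. -3.1 kcal/mol: by so much this step's barrier moves from M06-2X/def2-TZVP, 7.6 kcal/mol, to ωB97M-V/def2-TZVP, 4.5 kcal/mol. Eight of ten of the 97 steps of its class computed alike show a move between -3.4 kcal/mol and -3.1 kcal/mol, with a median of -3.2 kcal/mol: this step lies at the upper edge of that span. For a next step of this class computed alike: add the class's median to the barrier at M06-2X/def2-TZVP and allow for 0.2 kcal/mol: in eight of ten or more of these steps the sum lay that near the barrier at ωB97M-V/def2-TZVP. On this step itself 7.6 kcal/mol with the median added gives 4.4 kcal/mol, 0.1 kcal/mol from the 4.5 kcal/mol at ωB97M-V/def2-TZVP: within that allowance; without the median added the miss is 3.1 kcal/mol; this step is itself among the 97 steps counted.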